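Which bonds change in `CC(C)[C:11]1=[CH:1][CH2:13][CH2:7][CH:2]=[C:12]1C.Cl[C:3]#[CH:10]>>CC(C)[c:11]1[c:12](C)[cH:2][cH:7][cH:13][cH:1]1.Cl[CH:3]=[CH2:10]`, and how far apart do two kinds of calculation put its barrier?

As drawn, from left to right, this step is a transfer of two hydrogens from a cyclohexadiene to an alkyne, drawn as one step. Two bonds have to be made, H7-C10 and H13-C3, and two have to be broken, H7-C7 and C13-H13. The cyclohexadiene is a six-membered carbon ring, and C7 and C13 are its two neighbouring methylene carbons, each bearing two hydrogens. Next to C13 stands C1, which bears one hydrogen and is doubly bonded to C11, the carbon with the isopropyl group. Next to C7 stands C2, which bears one hydrogen and is doubly bonded to C12, the carbon with the methyl group. A single bond joins C11 to C12. In the alkyne, chloroacetylene, C3 bears the chlorine, C10 bears one hydrogen, and the two carbons are triply bonded. The new ring is a benzene ring, in which C7 and C13 each bear one hydrogen. C10-C3 drops to a double bond in chloroethene, where C3 bears the chlorine and the former H13, and C10 bears the former H7 and its original hydrogen.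

Gas phase, electronic energies, barriers from the separated molecules; the geometries come from B3LYP-D3(BJ)/def2-SVP. At B3LYP/def2-SVP this step's barrier is 27.6 kcal/mol, at B3LYP-D3(BJ)/def2-SVP 22.3 kcal/mol: a move by -5.3 kcal/mol. Among the 46 steps of its class computed alike the median move is -5.3 kcal/mol; between -6.9 kcal/mol and -4.4 kcal/mol lie eight of ten: this step lies inside that span. The barrier at B3LYP-D3(BJ)/def2-SVP of a next step computed alike is estimated by its barrier at B3LYP/def2-SVP with the class's median added, give or take 1.6 kcal/mol: for eight of ten or more of the counted steps the allowance was enough. This step itself: 27.6 kcal/mol at B3LYP/def2-SVP against 22.3 kcal/mol at B3LYP-D3(BJ)/def2-SVP, 5.3 kcal/mol apart; with the median added 22.3 kcal/mol, 0.0 kcal/mol apart: within the allowance. This step is itself among the 46 steps counted. With the geometries unchanged, a better level, ωB97M-V/def2-TZVP, gives this step a barrier of 33.3 kcal/mol.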